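A: The forecaster saw the drawn reactant `CC/C(C)=N/CC(N)=O`, the two products `C=NC(=C)CC` and `NC=O`, and the bonds that change. It saw no number of any kind.

B: Then read me the structures, with labels.

A: Here is the step: `CC/[C:8](=[N:3]/[CH2:9][C:2](N)=O)[CH3:6]>>CC[C:8]([N:3]=[CH2:9])=[CH2:6].N[CH:2]=O`. In the reactant H6 sits on the methyl carbon C6, which is bonded to the imine carbon C8. N3 carries the methylene carbon C9, and C9 is bonded to the amide carbonyl carbon C2. Between reactant and products C6-H6 breaks, C9-C2 breaks and C2-H6 forms. C6-C8 rises to a double bond, C8-N3 drops to a single bond, and C9-N3 rises to a double bond. The six reacting atoms make one ring at the saddle point.

B: What did the forecaster make of the cost?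

A: The forecaster reasoned that a hydrogen shifting from carbon to carbon has no lone pair to receive it, so the transfer should be expensive. It reasoned that the methyl carbon-hydrogen bond has only the neighbouring imine to help it. The forecaster thought that C2 would have to change its shape to accept H6, and that this would disturb the amide. Cleaving C9-C2 with nothing to take up charge was expected to add to the bill. The forecaster argued that the conjugated product and the released amide would pay some of it back.

B: And the look of the transition state?

A: The forecaster judged that strong single bonds would be traded for weaker bonding, so the products should lie above the reactant. The forecaster concluded that the transition state would therefore be late, and that H6 should stand closer to C2 than to C6.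

B: Now the calculation. Geometry before energies.

A: The saddle point shows lengths of 1.36 Å for C2-H6 and 1.40 Å for C6-H6 and 2.23 Å for C9-C2 at the transition state. On the two bonds to hydrogen: C2-H6 at the transition state, 1.36 Å, is shorter than C6-H6, 1.40 Å.

B: And the bond orders?

A: A word on definitions: charges are IAO charges and bond orders are Wiberg bond orders in the IAO basis, at B3LYP-D3(BJ)/def2-SVP on the data set's geometries. The calculation gives a C2-H6 bond order of 0.46 at the transition state, a C6-H6 bond order of 0.43 and a C9-C2 bond order of 0.31. On the hydrogen transfer: at the transition state, C6-H6 and C2-H6 are about equally far along. On the carbon-carbon bond: C9-C2 stands at 67% of its change in bond order at the transition state. Over all three: the three forming and breaking bonds have made 58% of their change in bond order on average. The calculation also gives a synchronicity of 0.92 at the transition state.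

B: How high is the barrier, and by what convention?

A: The convention is this: unless something else is named, an energy here is an electronic energy at B3LYP-D3/TZVP in the gas phase, and a barrier is counted from the reactant as the data set optimised it on its own. The RGD1 data set reports no path followed from this saddle point at a DFT level; it assigned the saddle point to this reaction with a trained classifier; the energies, at B3LYP-D3/TZVP, are the set's own, and the bond orders and charges are ours, at B3LYP-D3(BJ)/def2-SVP on the set's geometries. The calculation gives a 66.9 kcal/mol barrier in electronic energy at B3LYP-D3/TZVP in the gas phase (above the reactant as the data set optimised it on its own).

B: And the two sides against each other?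

A: The calculation gives a 31.7 kcal/mol reaction energy in electronic energy at B3LYP-D3/TZVP in the gas phase (between the molecules of the two sides, each as the data set optimised it on its own). For the back reaction it gives a reverse barrier in electronic energy at B3LYP-D3/TZVP in the gas phase (above the separate products, each as the data set optimised it on its own) that comes to 35.1 kcal/mol.

B: Then the verdicts, item by item. The barrier?

A: On the barrier: the blind forecast of 52.0 kcal/mol for the barrier in electronic energy at B3LYP-D3/TZVP in the gas phase (above the reactant as the data set optimised it on its own) was 14.9 kcal/mol too low.

B: The position of the saddle point?

A: On its position: the blind forecast that the transition state would be late does not hold: the saddle point is central.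

B: The two lengths to H6?

A: On the forming bond: the blind forecast of 1.38 Å for C2-H6 at the transition state was 0.02 Å too long, which counts as a hit. On the breaking bond: the forecast of 1.46 Å for C6-H6 was 0.06 Å too long, which counts as a hit.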